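For the step `c1(C)ncc(n1C[C@H](C)OC(/[CH:7]=[CH:5]/c1c(cccc1)F)=O)[N+](=O)[O-].[cH:1]1[cH:8][cH:6]o[cH:9]1>>[C@H:5]1([C@@H:7](C(=O)O[C@H](Cn2c(C)ncc2[N+](=O)[O-])C)[C@@H:6]2[CH:8]=[CH:1][C@H:9]1O2)c1c(F)cccc1`, the forecaster thought that furan should be a poor diene, because the reaction would destroy the stabilisation of its ring. The forecaster was shown the structures, the changing bonds, the method and what was asked, but no number.

The product has a six-membered carbon ring bridged by the furan oxygen. C5-C9 and C7-C6 are new bonds in the product, and C1-C8 gains double-bond character. C7-C5 drops to a single bond. The drawing shows a Diels-Alder reaction.

The forecaster reasoned that the ester group should lower the acceptor orbital of the alkene, but it reasoned that the fluorophenyl ring at C5 would lose its conjugation with the double bond. It thought the disubstituted alkene would be less reactive than a simple acrylate. It thought the ortho fluorine and the remote nitroimidazole would add only slight electron withdrawal. It expected no strong polar acceleration in the gas phase. The forecaster expected these factors together to raise the barrier.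

For the geometry of the transition state, the forecaster argued that the ester group would make C5 the electrophilic end of the alkene. It reasoned that the nucleophilic carbon C9 of furan would attack C5 first, with charge building on C7 next to the ester. It expected benzylic stabilisation at C5 to temper the asynchrony. It therefore expected C5-C9 to be the shorter forming bond and C7-C6 the longer one.

Behind both geometries and energies stands the neural network potential OrbMol v2. The potential imitates ωB97M-V with def2-TZVPD. A small network taught on similar steps at the potential's target DFT level corrected geometries and energies alike. Values are gas-phase electronic energy, counted from the partners' complex. Overall the step has a -6.1 kcal/mol reaction energy between the minima at either end. Between the partners and the product stands a 23.9 kcal/mol barrier. The blind forecast of 29.0 kcal/mol for the barrier turned out 5.1 kcal/mol too high. The start is one located arrangement of the partners, in one conformer, which need not be the lowest.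

The bonds of the saddle point come next. Wiberg bond orders and charges are from GFN2-xTB. Across the alkene the computation returns a C7-C5 bond order of 1.38 at the saddle. Around the furan ring come a C9-C1 bond order of 1.28, a C1-C8 bond order of 1.57 and a C8-C6 bond order of 1.30. The new bonds show a C5-C9 bond order of 0.40 and a C7-C6 bond order of 0.33.

For comparison, the product side has C5-C9 of length 1.57 Å at the path's product end and C7-C6 at 1.57 Å at the product end of the path. The optimised structure of the saddle point has C5-C9 measuring 2.05 Å at the saddle. The guess of 2.08 Å for C5-C9 turned out 0.03 Å too long. The same structure shows C7-C6 measuring 2.15 Å at the saddle point. The forecast of 2.32 Å for C7-C6 turned out 0.17 Å too long. The carbonyl group on the alkene lies away from the diene (exo), and the other approach is not told here.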